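Start with what sits around the moving hydrogen in `CNC(=O)[C:7](=[CH2:10])/[CH:11]=[CH:4]\[CH:6]=[CH:8]/[CH3:1]`. H1 is on the methyl carbon C1, and C1 hangs on the end of the C6-C8 double bond. That double bond is tied through C4 to a second one, C4-C11. C11, C4, C6 and C8 carry one hydrogen each and no other group. C11 is joined in turn to C7, and C7 is where the real functionality sits: the amide group and a methylene end, C10, held to C7 by a third double bond.

The same hydrogen has two places to go on this chain. On the one-seven hydrogen shift to EZ-alkenes path, drawn as `CNC(=O)[C:7](=[CH2:10])/[CH:11]=[CH:4]\[CH:6]=[CH:8]/[CH3:1]>>CNC(=O)/[C:7]([CH3:10])=[CH:11]/[CH:4]=[CH:6]\[CH:8]=[CH2:1]`, H1 leaves C1 and lands on C10. The H1-C1 bond breaks and the H1-C10 bond forms. C1-C8, C6-C4 and C11-C7 each rise to a double bond, while C8-C6, C4-C11 and C7-C10 each drop to a single bond. The product is `[CH2:1]=[CH:8]/[CH:6]=[CH:4]\[CH:11]=[C:7](/[CH3:10])C(=O)NC`, where C10 has become a methyl group on C7.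

On the one-five hydrogen shift to Z-alkene path, drawn as `C=C(C(=O)NC)/[CH:11]=[CH:4]\[CH:6]=[CH:8]/[CH3:1]>>C=C(C(=O)NC)[CH2:11]/[CH:4]=[CH:6]\[CH:8]=[CH2:1]`, H1 stops at C11. The H1-C1 bond breaks here as well and the H1-C11 bond forms. C1-C8 and C6-C4 rise to double bonds, and C8-C6 and C4-C11 drop to single bonds. The C7-C10 double bond stays as drawn in `[CH2:1]=[CH:8]/[CH:6]=[CH:4]\[CH2:11]C(=C)C(=O)NC`, and C11 ends as a methylene between C7 and C4.

The forecaster reasoned that the long transfer across a coiled triene would be intrinsically much easier than the short transfer across a diene. It reasoned that the long array would allow a nearly linear path for the hydrogen. The forecaster thought that the amide group would make C10 an electron-poor end that would welcome the incoming hydrogen. It argued that the one-seven product would keep the whole chain conjugated with the amide, and that the one-five product would interrupt that conjugation at C11. The forecaster expected that the one-seven path would have the lower barrier and that the gap would be clear.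

The level is ωB97M-V/def2-TZVP//B3LYP-D3(BJ)/def2-SVP in the gas phase, the energies are given in electronic energy and a barrier is counted from the reactant at its lowest located minimum, unless something else is named. On the order of the two barriers, the blind forecast that the one-seven hydrogen shift to EZ-alkenes path would have the lower barrier holds: the barrier in electronic energy above the reactant at its lowest located minimum at ωB97M-V/def2-TZVP//B3LYP-D3(BJ)/def2-SVP in the gas phase on the one-seven hydrogen shift to EZ-alkenes path, 26.0 kcal/mol, is lower than that on the one-five hydrogen shift to Z-alkene path, 40.7 kcal/mol. The blind forecast of 10.0 kcal/mol for the gap by which the one-seven hydrogen shift to EZ-alkenes path would lie below the other, both barriers taken in electronic energy above the reactant at its lowest located minimum at ωB97M-V/def2-TZVP//B3LYP-D3(BJ)/def2-SVP in the gas phase, came out 4.7 kcal/mol too small.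

To follow how far the bonds have come at the two saddle points, note that by bond order is meant the Wiberg bond order in the IAO basis, by charge the IAO charge, at B3LYP-D3(BJ)/def2-SVP. The moving hydrogen stands between its two carbons, with H1-C10 at 1.36 Å and H1-C1 at 1.36 Å at the transition state of the one-seven hydrogen shift to EZ-alkenes path. H1-C1 and H1-C10 are about equally far along at the transition state of the one-seven hydrogen shift to EZ-alkenes path. Turning to the other path, the hydrogen is shared between its carbons with H1-C11 at 1.46 Å and H1-C1 at 1.43 Å at the transition state of the one-five hydrogen shift to Z-alkene path. At the transition state of the one-five hydrogen shift to Z-alkene path, H1-C1 and H1-C11 are about equally far along. The transition state is central in both paths. The bond that breaks on both paths can be set side by side: H1-C1 at the transition state of the one-seven hydrogen shift to EZ-alkenes path, 1.36 Å, is shorter than that bond at the transition state of the one-five hydrogen shift to Z-alkene path, 1.43 Å. For the charges at that same bond, the two paths are about the same in the charge on H1 and the charge on C1, all at the transition state.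

Now the fork itself. The one-seven hydrogen shift to EZ-alkenes path is favoured over the one-five hydrogen shift to Z-alkene path, of the paths computed. Between the two saddle points, the barrier in electronic energy above the reactant at its lowest located minimum at ωB97M-V/def2-TZVP//B3LYP-D3(BJ)/def2-SVP in the gas phase of the one-five hydrogen shift to Z-alkene path lies 14.7 kcal/mol above that of the one-seven hydrogen shift to EZ-alkenes path. At the product end of each path, the reaction energy in electronic energy between the reactant and the product, each at its lowest located minimum at ωB97M-V/def2-TZVP//B3LYP-D3(BJ)/def2-SVP in the gas phase on the one-seven hydrogen shift to EZ-alkenes path, -2.8 kcal/mol, is lower than that on the one-five hydrogen shift to Z-alkene path, 1.8 kcal/mol. For comparison, the barrier in electronic energy above the reactant at its lowest located minimum at B3LYP-D3(BJ)/def2-SVP in the gas phase on the one-seven hydrogen shift to EZ-alkenes path, 18.8 kcal/mol, is lower than that on the one-five hydrogen shift to Z-alkene path, 38.1 kcal/mol.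

And the H1-C1 distance at the transition state, does it go along with the barrier?

In this pair the lower barrier in electronic energy above the reactant at its lowest located minimum at ωB97M-V/def2-TZVP//B3LYP-D3(BJ)/def2-SVP in the gas phase goes with the shorter H1-C1 distance at the transition state.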